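What has to be broken and made in `O=[C:9]1[CH2:1][C@@:6](C2CC2)(C(F)(F)F)[O:7]1>>O=[C:9]=[CH2:1].FC(F)(F)[C:6](C1CC1)=[O:7]` comes down to four ring bonds between labelled atoms: C1-C6, O7-C9, C1-C9 and C6-O7. As drawn, from left to right, this step is a [2+2] cycloreversion of a beta-lactone to a ketene and a carbonyl compound.

The reactant `O=[C:9]1[CH2:1][C@@:6](C2CC2)(C(F)(F)F)[O:7]1` is a four-membered ring, and going round it one meets C9, C1, C6 and O7. C9 is the carbonyl carbon of the lactone: it carries the oxygen outside the ring and is bonded to C1 and to the ring oxygen O7. C1 is a methylene carbon with two hydrogens, set between C9 and C6. O7 carries no substituent and links C6 to C9. C6 is the substituted ring carbon and the drawn stereocentre. Besides C1 and O7, it bears a cyclopropyl group and a trifluoromethyl group, so both of these groups stand next to the ring oxygen and next to the methylene carbon.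

The products divide the four ring atoms between two molecules. C1 and C9 leave as the ketene `O=[C:9]=[CH2:1]`, in which the methylene end is joined to C9 and C9 keeps its oxygen. C6 and O7 leave as the carbonyl compound `FC(F)(F)[C:6](C1CC1)=[O:7]`, in which C6 is the carbonyl carbon and O7 its oxygen.

Read across the arrow, the changes are these. C1-C6 breaks, and O7-C9 breaks. C1-C9 rises to a double bond, and C6-O7 rises to a double bond. Two bonds therefore break, and no two atoms that were unbonded in the reactant become bonded in the products. The drawn structures establish this bookkeeping and nothing beyond it: they give the two ends of the step and leave open what lies between them. The stereocentre of the reactant is gone in the products, as C6 ends with three neighbours. The cyclopropyl group and the trifluoromethyl group pass unchanged into the carbonyl compound, where both remain attached to C6.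

Counted from the minimum at the reactant end of the path, the energies are electronic, at B3LYP-D3(BJ)/def2-SVP in the gas phase; how far a bond has come is measured by the share made of its change in Wiberg bond order from end to end of the path. This step's barrier is 52.4 kcal/mol and its reaction energy +27.1 kcal/mol. The saddle point in numbers: C1-C6 2.13 Å (bond order 0.38) and O7-C9 1.94 Å (bond order 0.32). 65%: so far, on the mean, the two breaking bonds have come at the saddle point; over 143 steps of the class, computed alike, the median is 62%, and the middle eight tenths run from 55% to 68%: this step lies inside that span. Up to a reaction energy of +25.4 kcal/mol, their median, these steps make up the less uphill half, with saddle points at a median of 57%; the other half at 65%: in this class the bonds have come less far at the saddle points of the less uphill steps; this step is of the more uphill half. Its class beside two others computed alike, in the order of their median reaction energies; each gives that median and the median of how far the bonds have come at the saddle points: 165 steps of the kind a Curtius rearrangement: -47.7 kcal/mol, 35%; 162 steps of the kind a [3,3]-sigmatropic rearrangement of an allylic cyanate or thiocyanate to an isocyanate or isothiocyanate: -29.8 kcal/mol, 38%; this step's own class, 143 steps: +25.4 kcal/mol, 62%. In this step's class the bonds have come within 7 points of the class's median in eight of ten or more of the steps: so much to allow for on a next step of the class; less far the less uphill that next step is. At the more reliable ωB97M-V/def2-TZVP the median reaction energy for the Curtius rearrangement would be about -56 kcal/mol in place of -47.7 kcal/mol.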